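Notes to self on the hydrogen shift in `[CH2:8]=[C:7](/[CH:3]=[CH:2]\[CH3:1])[Si](C)(C)C`. Read the drawing before anything else. C7 carries the trimethylsilyl group and is double-bonded to the methylene end C8. C7 is also joined to C3, C3 is double-bonded to C2, and C2 carries the methyl carbon C1, which holds H1. With labels the step is `C[Si](C)(C)[C:7](=[CH2:8])/[CH:3]=[CH:2]\[CH3:1]>>C[Si](C)(C)/[C:7]([CH3:8])=[CH:3]/[CH:2]=[CH2:1]`.

What has to happen: C1-H1 breaks and H1-C8 forms, so the hydrogen goes from one end of the five-carbon chain to the other. In the same step C1-C2 rises to a double bond and C3-C7 rises to a double bond, while C2-C3 drops to a single bond and C7-C8 drops to a single bond. The product `[CH2:1]=[CH:2]/[CH:3]=[C:7](\[CH3:8])[Si](C)(C)C` is again a diene. The silyl group stays on C7, which now bears a methyl group, and C1 has become the methylene end.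

Open questions for later. How high is the barrier for this shift? How does the number move when the functional or the basis set is changed on the same set of geometries?

Convention for everything below: energies are given in electronic energy at B3LYP-D3(BJ)/def2-SVP in the gas phase, unless something else is named, and a barrier is counted from the reactant at its lowest located minimum. At the geometry's own level the calculation gives a 32.5 kcal/mol barrier in electronic energy above the reactant at its lowest located minimum at B3LYP-D3(BJ)/def2-SVP in the gas phase. For the two sides it gives a reaction energy of -2.8 kcal/mol in electronic energy between the separate, relaxed molecules of the two sides at B3LYP-D3(BJ)/def2-SVP in the gas phase.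

Now the other levels, going by their names. With the dispersion term left out, the calculation gives a 33.0 kcal/mol barrier in electronic energy above the reactant at its lowest located minimum at B3LYP/def2-SVP//B3LYP-D3(BJ)/def2-SVP in the gas phase. As for the shift, going from B3LYP-D3(BJ)/def2-SVP to B3LYP/def2-SVP//B3LYP-D3(BJ)/def2-SVP, in electronic energy in the gas phase, moves the barrier, counted from the reactant at its lowest located minimum, by 0.5 kcal/mol, which counts as about the same. Next the other small basis set, where the calculation gives a 34.2 kcal/mol barrier in electronic energy above the reactant at its lowest located minimum at B3LYP-D3(BJ)/6-31G(d)//B3LYP-D3(BJ)/def2-SVP in the gas phase. Here going from B3LYP-D3(BJ)/def2-SVP to B3LYP-D3(BJ)/6-31G(d)//B3LYP-D3(BJ)/def2-SVP, in electronic energy in the gas phase, raises the barrier, counted from the reactant at its lowest located minimum, by 1.6 kcal/mol. Then a change of functional, for which the calculation gives a 35.0 kcal/mol barrier in electronic energy above the reactant at its lowest located minimum at M06-2X/def2-SVP//B3LYP-D3(BJ)/def2-SVP in the gas phase. With that change, going from B3LYP-D3(BJ)/def2-SVP to M06-2X/def2-SVP//B3LYP-D3(BJ)/def2-SVP, in electronic energy in the gas phase, raises the barrier, counted from the reactant at its lowest located minimum, by 2.4 kcal/mol. Same functional with the triple-zeta basis: going from B3LYP-D3(BJ)/def2-SVP to M06-2X/def2-TZVP//B3LYP-D3(BJ)/def2-SVP, in electronic energy in the gas phase, raises the barrier, counted from the reactant at its lowest located minimum, by 3.9 kcal/mol. For the remaining functional, going from B3LYP-D3(BJ)/def2-SVP to ωB97X-D/def2-SVP//B3LYP-D3(BJ)/def2-SVP, in electronic energy in the gas phase, raises the barrier, counted from the reactant at its lowest located minimum, by 2.5 kcal/mol.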